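The forecaster saw structures and nothing of the computed chemistry. It had the drawing of both molecules, the bonds that change, the level and the medium, and it had no number from the calculation. I start where it started, with the drawing: `Fc1c(F)c(F)c([N:9]=[N+:4]=[N-:7])c(F)c1F.FC(F)(F)[C:3]#[C:2]C(F)(F)F>>Fc1c(F)c(F)c(-[n:9]2[n:4][n:7][c:2](C(F)(F)F)[c:3]2C(F)(F)F)c(F)c1F`.

As drawn, from left to right, this step is a 1,3-dipolar cycloaddition of an azide to an alkyne.

Partner A is `[N-:7]=[N+:4]=[N:9]c1c(F)c(F)c(F)c(F)c1F`, which bears N4, N7 and N9, and partner B is `FC(F)(F)[C:3]#[C:2]C(F)(F)F`, which bears C2 and C3.

I read the drawing atom by atom. N9 carries the pentafluorophenyl ring. N4 sits in the middle of the nitrogen chain, with the formal plus charge. N7 is the terminal nitrogen, with the formal minus charge. C2 and C3 are the alkyne carbons, joined by the triple bond. Each carries a trifluoromethyl group, so the two carbons look alike in the drawing. N9-C3 forms. N7-C2 forms. Those are the two new bonds, and they tie both ends of the azide to the alkyne. The product holds a five-membered ring with three nitrogens and two carbons in it.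

Now I retell the forecaster's reasoning in three parts: the barrier, the lengths, the look of the transition state. The forecaster reasoned that the two trifluoromethyl groups lower the empty alkyne orbital, which should make the alkyne an excellent partner. The forecaster reasoned that the pentafluorophenyl ring pulls density out of the azide, which should weaken that same interaction. The forecaster expected the two effects to roughly cancel. It guessed a barrier from that balance.

The forecaster reasoned that the alkyne is symmetric, so the two forming bonds should differ slightly. It expected N7-C2 to be the shorter one and N9-C3 the longer one.

The forecaster expected a large release of energy on the way to the product. It concluded that bond formation should be slight at the transition state. The forecaster judged the transition state to be early.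

Now the calculation. I go straight to the saddle point. It has a single imaginary frequency of 341i cm-1. At the terminal nitrogen, the optimised structure has an N7-C2 distance of 2.17 Å at the transition state. The forecast of 2.18 Å for N7-C2 was 0.01 Å too long, which counts as a hit. At the nitrogen with the ring, I find an N9-C3 distance of 2.18 Å. The forecast of 2.26 Å for N9-C3 was 0.08 Å too long, which counts as a hit. Where do these contacts end up? The path closes with an N9-C3 distance of 1.36 Å at the product end of the path and an N7-C2 distance of 1.36 Å.

I need a yardstick for bonding. The charges are IAO charges and the bond orders are of Wiberg's kind, in the IAO basis, at B3LYP-D3(BJ)/def2-SVP. How far have the new bonds come at the saddle point? The transition state has a bond order of 0.26 for N9-C3 at the transition state and a bond order of 0.28 for N7-C2. The multiple bonds of the partners, at that same point, show a bond order of 2.18 for N4-N7 and a bond order of 2.48 for C3-C2. The two forming bonds have made 21% of their change in bond order on average. The blind forecast that the transition state would be early holds: the transition state is early.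

Which way does charge move? Partner A has given up 0.09 e of charge at the transition state, and partner B has taken up 0.09 e of charge at the transition state. Atom by atom, N9 shows a charge of -0.24 e on N9 at the reactant end of the path and then a charge of -0.17 e on N9 at the transition state. C2 shows a charge of -0.03 e on C2 at the reactant end of the path and then a charge of -0.07 e on C2 at the transition state.

Now the frontier orbitals of the partners. Partner A brings the HOMO of partner A at -7.0 eV at B3LYP-D3(BJ)/def2-SVP, and partner B brings the LUMO of partner B at -1.3 eV at B3LYP-D3(BJ)/def2-SVP. The gap from the HOMO of partner B to the LUMO of partner A at B3LYP-D3(BJ)/def2-SVP, 7.8 eV, is larger than the gap from the HOMO of partner A to the LUMO of partner B at B3LYP-D3(BJ)/def2-SVP, 5.7 eV.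

Next come the energies. Here the level is ωB97X-D/def2-TZVP//B3LYP-D3(BJ)/def2-SVP in the gas phase, energies are told in electronic energy and a barrier is measured from the separated molecules, save where something else is named. The step as a whole comes with a reaction energy of -73.3 kcal/mol between the separate, relaxed molecules of the two sides, in electronic energy at ωB97X-D/def2-TZVP//B3LYP-D3(BJ)/def2-SVP in the gas phase.

What does it cost to bring each partner into its saddle-point shape? The electronic distortion energy of partner A at B3LYP-D3(BJ)/def2-SVP in the gas phase, 16.3 kcal/mol, is larger than that of partner B, 9.5 kcal/mol. Against that cost stands an electronic interaction energy of -17.7 kcal/mol between the two distorted partners at the transition state at B3LYP-D3(BJ)/def2-SVP in the gas phase. The 16.3 kcal/mol of electronic energy to distort partner A, the 9.5 kcal/mol of electronic energy to distort partner B and the electronic interaction energy of -17.7 kcal/mol between them add up to the barrier of 8.1 kcal/mol in electronic energy above the separated molecules at B3LYP-D3(BJ)/def2-SVP in the gas phase.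

Does a surrounding medium move this climb? The barrier, counted from the separated molecules, moves by 0.4 kcal/mol on the way from the gas phase into the SMD (solvation model based on density) continuum model of toluene, at B3LYP-D3(BJ)/def2-SVP, in electronic energy: the two values count as about the same. The polar case is next. The barrier, counted from the separated molecules, moves by 0.4 kcal/mol on the way from the gas phase into the SMD (solvation model based on density) continuum model of acetonitrile, at B3LYP-D3(BJ)/def2-SVP, in electronic energy: the two values count as about the same.

That leaves the climb itself, level by level. On the geometries optimised at B3LYP-D3(BJ)/def2-SVP, the saddle point's and those of the minima on both sides, the barrier in electronic energy above the separated molecules in the gas phase comes to 8.1 kcal/mol at B3LYP-D3(BJ)/def2-SVP, 6.7 kcal/mol at B3LYP-D3(BJ)/6-31G(d), 12.3 kcal/mol at PBE0-D3(BJ)/def2-TZVP, 13.3 kcal/mol at ωB97X-D/6-311+G(d,p) and 16.8 kcal/mol at ωB97X-D/def2-TZVP. The blind forecast of 19.0 kcal/mol for the barrier in electronic energy above the separated molecules at ωB97X-D/def2-TZVP//B3LYP-D3(BJ)/def2-SVP in the gas phase was 2.2 kcal/mol too high.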